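How high is the barrier of the step `C[O-:3].C[S@+:5](Cc1ccc([N+](=O)[O-])cc1)[CH3:6]>>C[O:3][CH3:6].C[S:5]Cc1ccc([N+](=O)[O-])cc1`, and what does its transition state look like?

On seeing the structures, the forecaster thought that the oxygen anion would come in at the methyl carbon C6 opposite the departing sulfur. The forecaster reasoned that the charges of anion and cation would cancel in the products, and it reasoned that the sulfur would leave readily as a neutral sulfide. The forecaster argued that the nitrophenyl ring would make the sulfur still more willing to take up the electrons of the breaking bond. The forecaster concluded that a step with this driving force should have an early transition state. At that point the breaking carbon-sulfur bond should be stretched only modestly, and the oxygen-carbon distance should still be long. The forecaster judged that the ionic partners and the good leaving group should keep the climb from the separated ions moderate, and it assumed that bringing two species together should add to that climb. It guessed a number for each of the two lengths and one for the barrier.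

As drawn, from left to right, this step is a bimolecular nucleophilic substitution at an onium salt by an anion.

Partner A is `C[O-:3]`, which bears O3, and partner B is `C[S+:5]([CH3:6])Cc1ccc([N+](=O)[O-])cc1`, which bears S5 and C6. O3 carries the negative charge of partner A. S5 carries the positive charge of partner B and holds three carbon groups: C6, a second methyl group and a methylene group. That methylene group leads to a ring with a nitro group para to it. Two bonds change: O3-C6 forms and C6-S5 breaks. The products are `C[O:3][CH3:6]` and `C[S:5]Cc1ccc([N+](=O)[O-])cc1`. The sulfide keeps the ring and the second methyl group on S5, and the ether joins two methyl groups through O3.

Geometry comes first. Turning to the calculation, the path runs in one stage. Its saddle point has a single imaginary frequency of 507i cm-1 and an angle O3-C6-S5 of 179° at the transition state. O3-C6 makes up 56% of the stretching of the two forming and breaking bonds in the imaginary mode, and C6-S5 makes up 44% of the stretching of the two forming and breaking bonds in the imaginary mode.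

The breaking bond starts from a C6-S5 distance of 1.81 Å at the reactant end of the path and reaches a C6-S5 distance of 2.12 Å at the transition state. The forecast of 2.25 Å for C6-S5 was 0.13 Å too long, which counts as a hit.

The forming bond ends at an O3-C6 distance of 1.41 Å at the product end of the path, and the optimised saddle point has an O3-C6 distance of 2.17 Å at the transition state. For this bond, the forecast of 2.15 Å for O3-C6 was 0.02 Å too short, which counts as a hit.

Distances alone leave open how far each bond has come, and for that question charges are IAO charges and bond orders are Wiberg bond orders in the IAO basis, at B3LYP-D3(BJ)/ma-def2-SVP (with p functions on hydrogen). The saddle point carries an O3-C6 bond order of 0.29 at the transition state and a C6-S5 bond order of 0.64. O3-C6 stands at 27% of its change in bond order, and C6-S5 stands at 36% of its change in bond order. The two forming and breaking bonds have made 32% of their change in bond order on average, with a synchronicity of 0.87 at the transition state. As to the place of the saddle point along the path, the blind forecast that the transition state would be early holds: the transition state is early.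

The charges on the three reacting atoms come next. At the oxygen the charge goes from -0.90 e on O3 at the reactant end of the path to -0.82 e on O3 at the transition state. At the carbon the same comparison runs from -0.49 e on C6 at the reactant end of the path to -0.31 e on C6 at the transition state. At the sulfur it runs from 0.72 e on S5 at the reactant end of the path to 0.46 e on S5 at the transition state.

Energies remain, and what follows is free energy (harmonic, 1 atm) at B3LYP-D3(BJ)/def2-TZVP on geometries from B3LYP-D3(BJ)/ma-def2-SVP (with p functions on hydrogen) in a conductor-like polarizable continuum model of acetonitrile, with each barrier counted from the separated molecules, wherever nothing else is named; the geometries were optimised in that medium too. Across the whole step the calculation arrives at a reaction energy that comes to -45.5 kcal/mol in free energy (harmonic, 1 atm) between the separate, relaxed molecules of the two sides at B3LYP-D3(BJ)/def2-TZVP//B3LYP-D3(BJ)/ma-def2-SVP (with p functions on hydrogen) in a conductor-like polarizable continuum model of acetonitrile.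

The frontier orbitals of the separate partners belong here as well. Partner A has the HOMO of partner A at -4.8 eV at B3LYP-D3(BJ)/ma-def2-SVP (with p functions on hydrogen), and partner B has the LUMO of partner B at -3.3 eV at B3LYP-D3(BJ)/ma-def2-SVP (with p functions on hydrogen). Between the two partners, the gap from the HOMO of partner A to the LUMO of partner B at B3LYP-D3(BJ)/ma-def2-SVP (with p functions on hydrogen), 1.5 eV, is smaller than the gap from the HOMO of partner B to the LUMO of partner A at B3LYP-D3(BJ)/ma-def2-SVP (with p functions on hydrogen), 8.6 eV.

The saddle point can then be divided into its two partners and their contact: the 0.1 kcal/mol of electronic energy to distort partner A, the 14.1 kcal/mol of electronic energy to distort partner B and the electronic interaction energy of -9.8 kcal/mol between them add up to the barrier of 4.4 kcal/mol in electronic energy above the separated molecules at B3LYP-D3(BJ)/ma-def2-SVP (with p functions on hydrogen) in a conductor-like polarizable continuum model of acetonitrile.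

The question set at the outset concerned the barrier in free energy. Keeping the structures of the saddle point and of the minima on both sides as B3LYP-D3(BJ)/ma-def2-SVP (with p functions on hydrogen) gave them, the barrier in free energy (harmonic, 1 atm) above the separated molecules in a conductor-like polarizable continuum model of acetonitrile is 12.6 kcal/mol at B3LYP-D3(BJ)/ma-def2-SVP (with p functions on hydrogen), 11.7 kcal/mol at PBE0-D3(BJ)/def2-TZVP, 13.4 kcal/mol at ωB97M-V/def2-TZVP, 14.7 kcal/mol at ωB97X-D/def2-TZVP and 10.4 kcal/mol at B3LYP-D3(BJ)/def2-TZVP.

The blind forecast of 14.0 kcal/mol for the barrier in free energy (harmonic, 1 atm) above the separated molecules at B3LYP-D3(BJ)/def2-TZVP//B3LYP-D3(BJ)/ma-def2-SVP (with p functions on hydrogen) in a conductor-like polarizable continuum model of acetonitrile was 3.6 kcal/mol too high.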